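What does the drawing hold? In `c1csc([C:8]#[CH:2])c1` C8 carries the thiophene ring and C2 carries one hydrogen, and a triple bond joins the two. In `C1CO[BH:3]O1` B3 carries H3 and two ring oxygens. The drawn product is `c1csc([C:8](=[CH2:2])[B:3]2OCCO2)c1`, with the boron ring and the thiophene ring both on C8 and with the former H3 on C2. Two bonds form, C8-B3 and C2-H3, and B3-H3 breaks. The step drawn here, read from left to right, is a hydroboration of an alkyne by a free monomeric borane, boron and hydrogen adding to one side over four centres.

A sceptic now asks what "the barrier" of this step refers to. How high is the saddle point, in which kind of energy, and above which starting point? Any figure needs its convention stated: what follows is electronic energy at ωB97M-V/def2-TZVP on geometries from B3LYP-D3(BJ)/def2-SVP in the gas phase, with each barrier counted from the separated molecules, wherever nothing else is named. On that footing the calculation gives a 33.8 kcal/mol barrier in electronic energy above the separated molecules at ωB97M-V/def2-TZVP//B3LYP-D3(BJ)/def2-SVP in the gas phase.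

Is that the figure to rely on once the molecules vibrate? With zero-point energy the saddle point stands at a 33.9 kcal/mol barrier in electronic energy with zero-point energy above the separated molecules at ωB97M-V/def2-TZVP//B3LYP-D3(BJ)/def2-SVP in the gas phase. Enthalpy is the next kind to test, and here the computed value is a 33.4 kcal/mol barrier in enthalpy above the separated molecules at ωB97M-V/def2-TZVP//B3LYP-D3(BJ)/def2-SVP in the gas phase. Free energy comes next, and it brings a 46.3 kcal/mol barrier in free energy (harmonic, 1 atm) above the separated molecules at ωB97M-V/def2-TZVP//B3LYP-D3(BJ)/def2-SVP in the gas phase.

How are the soft vibrations handled in that figure? The treatment of low modes after Grimme places each vibration's entropy between that of a harmonic oscillator and that of a free rotor, the softer the vibration the closer to the rotor, while zero-point energy and enthalpy stay harmonic. With that treatment the saddle point stands at a 46.8 kcal/mol barrier in free energy (low modes after Grimme, 1 atm) above the separated molecules at ωB97M-V/def2-TZVP//B3LYP-D3(BJ)/def2-SVP in the gas phase.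

The standard state remains to be checked. Changing it in the harmonic treatment yields a 44.4 kcal/mol barrier in free energy (harmonic, 1 M) above the separated molecules at ωB97M-V/def2-TZVP//B3LYP-D3(BJ)/def2-SVP in the gas phase. The same change after Grimme yields a 44.9 kcal/mol barrier in free energy (low modes after Grimme, 1 M) above the separated molecules at ωB97M-V/def2-TZVP//B3LYP-D3(BJ)/def2-SVP in the gas phase.

One question is still open: counted from where? The two partners form a complex, and that minimum is a second starting point. From there the saddle point stands at a 39.1 kcal/mol barrier in electronic energy above the complex of the two partners at ωB97M-V/def2-TZVP//B3LYP-D3(BJ)/def2-SVP in the gas phase. The same zero brings a 41.4 kcal/mol barrier in free energy (harmonic, 1 M) above the complex of the two partners at ωB97M-V/def2-TZVP//B3LYP-D3(BJ)/def2-SVP in the gas phase. After Grimme it brings a 40.1 kcal/mol barrier in free energy (low modes after Grimme, 1 M) above the complex of the two partners at ωB97M-V/def2-TZVP//B3LYP-D3(BJ)/def2-SVP in the gas phase.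

How far apart do the two zeros lie? Counted from the complex of the two partners the barrier in electronic energy at B3LYP-D3(BJ)/def2-SVP in the gas phase is 7.1 kcal/mol higher than counted from the separated molecules. Keep basis-set superposition in mind: with a double-zeta basis, partners that sit close use each other's basis functions, so the complex and the saddle point both come out a few kcal/mol too low relative to the separated molecules.

Where does the step lead? The path has a reaction energy that comes to -43.8 kcal/mol in electronic energy between the minima at the two ends of the path at ωB97M-V/def2-TZVP//B3LYP-D3(BJ)/def2-SVP in the gas phase. The step has a reaction energy that comes to -45.6 kcal/mol in electronic energy between the minima at the two ends of the path at B3LYP-D3(BJ)/def2-SVP in the gas phase.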